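How should I think through this step, `C1CC1[N+:5](=[CH2:1])[O-:2].C[CH:8]=[S:4]>>C[C@@H:8]1[O:2][N:5](C2CC2)[CH2:1][S:4]1`?

Start with the bonds, read straight off the drawing. Two bonds form: C1-S4 and O2-C8. C1-N5 drops to a single bond, and S4-C8 drops to a single bond.

Now walk around the atoms. C1 is a methylene end, joined to N5. N5 carries the cyclopropyl group and is bonded to O2, which bears the formal negative charge. On the other molecule, C8 carries a methyl group and a hydrogen, and it is doubly bonded to S4. Link C1 to S4 and O2 to C8, and a ring of five atoms closes: C8, O2, N5, C1, S4.

As drawn, from left to right, this step is a 1,3-dipolar cycloaddition of a nitrone to a thiocarbonyl group. Partner A is `[CH2:1]=[N+:5]([O-:2])C1CC1`, which bears C1, O2 and N5, and partner B is `C[CH:8]=[S:4]`, which bears S4 and C8.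

That leaves several open questions, and we can take them one at a time. Does the path pass through an intermediate? How far have the new bonds come at the saddle point? Which partner gives electrons, and what does the bending of each partner cost? How high is the barrier, and where does the step end?

One convention for what comes: the bond orders are of Wiberg's kind, in the IAO basis and the charges are IAO charges, at B3LYP-D3(BJ)/def2-SVP.

Take the intermediate. The path runs in one stage.

Next, the geometry. The saddle point of the calculation shows 2.61 Å for C1-S4 and 1.99 Å for O2-C8 at the transition state. In the finished ring the same two contacts come to a C1-S4 distance of 1.87 Å at the product end of the path and an O2-C8 distance of 1.44 Å.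

Bond orders tell us how far each bond has come. The bond order of C1-S4 at the transition state, 0.28, is smaller than that of O2-C8, 0.39. In terms of progress, C1-S4 stands at 25% of its change in bond order at the transition state, and O2-C8 stands at 35% of its change in bond order. The two forming bonds have made 30% of their change in bond order on average, and the transition state is early. The bonds present in the partners show a bond order of 1.49 for C1-N5 at the transition state, a bond order of 1.49 for S4-C8 and a bond order of 1.18 for N5-O2.

Now the flow of electrons. Partner A has given up 0.14 e of charge at the transition state, and partner B has taken up 0.14 e of charge at the transition state. On S4 the calculation has S4 with a charge of -0.12 e at the reactant end of the path beside S4 with a charge of -0.21 e at the transition state.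

For the energies, the level is ωB97M-V/def2-TZVP//B3LYP-D3(BJ)/def2-SVP in the gas phase and the energies are given in electronic energy, unless something else is named; a barrier is counted from the complex of the two partners. The path computed for this step runs through the endo saddle point. Each partner pays a price to bend into shape, and the electronic distortion energy of partner B at B3LYP-D3(BJ)/def2-SVP in the gas phase, 7.0 kcal/mol, is smaller than that of partner A, 10.9 kcal/mol. Against that cost stands an electronic interaction energy of -23.4 kcal/mol between the two distorted partners at the transition state at B3LYP-D3(BJ)/def2-SVP in the gas phase.

The height of the step comes out as a barrier in electronic energy above the complex of the two partners at ωB97M-V/def2-TZVP//B3LYP-D3(BJ)/def2-SVP in the gas phase that comes to 3.3 kcal/mol. The step closes with a reaction energy in electronic energy between the minima at the two ends of the path at ωB97M-V/def2-TZVP//B3LYP-D3(BJ)/def2-SVP in the gas phase that comes to -24.6 kcal/mol.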